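Exam question: for the step `C[C:6]1(C)[C:5](C2CC2)=[CH:2][CH2:4][S:8]1(=O)=O>>C[C:6](C)=[C:5](C1CC1)[CH:2]=[CH2:4].O=[S:8]=O`, how high is the barrier, and how many different numbers can that one word stand for here?

Answer: start with the bonds. C6-S8 breaks and C4-S8 breaks, and S8 departs with its two oxygen atoms. The drawing shows no new bond between atoms that were apart. Within the carbon frame, C6-C5 rises to a double bond, C2-C4 rises to a double bond, and C5-C2 drops to a single bond. The reactant is a five-membered ring of four carbons and one sulfur. C6 carries two methyl groups and C5 carries the cyclopropyl group, and both stay in place in the diene. As drawn, from left to right, this step is a cheletropic loss of sulfur dioxide from a 3-sulfolene to a diene.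

Three things are open. How much energy separates the reactant from the saddle point? Does that figure change when other levels of theory are applied to the same structures? And where, in energy, does the path end?

Any answer in numbers needs a convention: energies are given in electronic energy at ωB97M-V/def2-TZVP//B3LYP-D3(BJ)/def2-SVP in the gas phase and a barrier is counted from the reactant at its lowest located minimum, unless something else is named. For the departure of S8, the calculation arrives at a barrier that comes to 37.1 kcal/mol in electronic energy above the reactant at its lowest located minimum at ωB97M-V/def2-TZVP//B3LYP-D3(BJ)/def2-SVP in the gas phase.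

The next thing to vary is the level of theory. Level after level on the same structures (the saddle point and the minima on both sides, from B3LYP-D3(BJ)/def2-SVP), the barrier in electronic energy above the reactant at its lowest located minimum in the gas phase reads 21.8 kcal/mol at B3LYP-D3(BJ)/def2-SVP, 31.2 kcal/mol at M06-2X/6-311+G(d,p), 34.8 kcal/mol at M06-2X/def2-TZVP, 29.6 kcal/mol at PBE0-D3(BJ)/def2-SVP and 37.1 kcal/mol at ωB97M-V/def2-TZVP. Each of these figures belongs to one and the same saddle point. Comparisons need a reference, and the level of the geometries provides it. Starting from that reference, going from B3LYP-D3(BJ)/def2-SVP to M06-2X/6-311+G(d,p)//B3LYP-D3(BJ)/def2-SVP, in electronic energy in the gas phase, raises the barrier, counted from the reactant at its lowest located minimum, by 9.4 kcal/mol. On the same footing, going from B3LYP-D3(BJ)/def2-SVP to M06-2X/def2-TZVP//B3LYP-D3(BJ)/def2-SVP, in electronic energy in the gas phase, raises the barrier, counted from the reactant at its lowest located minimum, by 13.0 kcal/mol. Likewise, going from B3LYP-D3(BJ)/def2-SVP to PBE0-D3(BJ)/def2-SVP//B3LYP-D3(BJ)/def2-SVP, in electronic energy in the gas phase, raises the barrier, counted from the reactant at its lowest located minimum, by 7.8 kcal/mol.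

Where does the step lead? The path shows a reaction energy that comes to 2.7 kcal/mol in electronic energy between the minima at the two ends of the path at B3LYP-D3(BJ)/def2-SVP in the gas phase. The step closes with a reaction energy that comes to 16.3 kcal/mol in electronic energy between the minima at the two ends of the path at ωB97M-V/def2-TZVP//B3LYP-D3(BJ)/def2-SVP in the gas phase.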